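`O=C(C(F)(F)F)[C:6]([S:2][CH2:5][CH:4]=[CH2:9])=[CH2:1]`

Look at what sits on the reacting atoms as drawn. C6 carries the trifluoroacetyl group, and a double bond joins it to C1, a methylene end. S2 links C6 to C5, which is a methylene group, and C4 joins C5 to the terminal methylene C9. Here is the step you are going to follow: `O=C(C(F)(F)F)[C:6]([S:2][CH2:5][CH:4]=[CH2:9])=[CH2:1]>>O=C(C(F)(F)F)[C:6](=[S:2])[CH2:1][CH2:9][CH:4]=[CH2:5]`. The step drawn here, read from left to right, is a Claisen-type [3,3]-sigmatropic rearrangement of an allyl vinyl or allyl aryl ether, sulfide or amine.

Which bonds must change? You can read that from the drawing. C1-C9 forms and S2-C5 breaks. C6-S2 and C5-C4 each rise to a double bond, while C1-C6 and C4-C9 each drop to a single bond. At the transition state the reacting atoms form a ring of six atoms, and its shape is a boat.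

What would you expect from these structures alone? The forecaster reasoned that the trifluoroacetyl group on C6 would polarize the event and that a long and weak carbon-sulfur bond would give way readily. The forecaster concluded that S2-C5 would change before C1-C9. The forecaster reasoned that the boat would add a penalty to the barrier. The forecaster expected a roughly thermoneutral step and a transition state near the middle of the path. The path should pass through one saddle with no hidden intermediate, and it should run in one stage.

Now you can walk the path, and you need two conventions for that. Keep in mind that energies are given in electronic energy at B3LYP-D3(BJ)/def2-SVP in the gas phase, unless something else is named, and a barrier is counted from the minimum at the reactant end of the path. Bond orders are Wiberg bond orders in the IAO basis.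

Keep your eye on C1-C9 and S2-C5 from here on. 25% into the stretch of the path in which the bonds change, the electronic energy at B3LYP-D3(BJ)/def2-SVP in the gas phase stands at 15.4 kcal/mol above the minimum at the reactant end of the path; C1-C9 is 2.49 Å long (bond order 0.11), S2-C5 is 2.10 Å long (0.78).

Where does the transition state lie? The transition state comes at 51% of the stretch of the path in which the bonds change. The blind forecast that the transition state would be central holds: the two forming and breaking bonds have made 51% of their change in bond order at the transition state, on average: by that measure (under 40% early, over 60% late) it is central; where it lies on the way, in per cent of the stretch, is another measure.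

Do the two bonds change together or one after the other? S2-C5 is half changed at 48% of the stretch of the path in which the bonds change, and C1-C9 is half changed at 54% of that stretch. On the sequence, the blind forecast that S2-C5 would change before C1-C9 along the path has the numbers leaning its way: they put S2-C5 ahead, though not by enough on every measure for a firm call.

How high is the saddle? The calculation gives a barrier in electronic energy above the minimum at the reactant end of the path at ωB97M-V/def2-TZVP//B3LYP-D3(BJ)/def2-SVP in the gas phase that comes to 31.3 kcal/mol. Beside it stands a barrier in electronic energy above the minimum at the reactant end of the path at B3LYP-D3(BJ)/def2-SVP in the gas phase that comes to 23.4 kcal/mol. The blind forecast of 30.0 kcal/mol for the barrier in electronic energy above the minimum at the reactant end of the path at B3LYP-D3(BJ)/def2-SVP in the gas phase lies 6.6 kcal/mol over the calculated value.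

Now look once more at C1-C9 and S2-C5 on the far side of the saddle. 75% into the stretch of the path in which the bonds change, the electronic energy at B3LYP-D3(BJ)/def2-SVP in the gas phase stands at 14.1 kcal/mol above the minimum at the reactant end of the path; C1-C9 is 1.69 Å long (bond order 0.85), S2-C5 is 2.59 Å long (0.15). At 75% of that stretch the path is not yet at its end: the energy there lies 15.6 kcal/mol above the minimum at the product end of the path. For the whole step the calculation finds a reaction energy in electronic energy between the minima at the two ends of the path at B3LYP-D3(BJ)/def2-SVP in the gas phase that comes to -1.5 kcal/mol. How many stages are there? The blind forecast that the path would run in one stage holds: the path runs in one stage.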